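What can be read off the drawing, before any calculation is trusted? In the dipole `CC(C)(C)/[CH:5]=[N+:3](/C)[O-:8]`, C5 bears a tert-butyl group and one hydrogen, N3 next to it bears a methyl group, and O8 carries the formal negative charge. In the alkene `C[CH:1]=[CH2:7]`, C1 bears a methyl group and C7 is a methylene end.

What has to be settled is how these two molecules can meet. Every path must form two bonds, and the reacting atoms close a ring of five. If O8 meets C1, then C5-C7 and O8-C1 form, as drawn in `CC(C)(C)/[CH:5]=[N+:3](/C)[O-:8].C[CH:1]=[CH2:7]>>CC(C)(C)[C@@H:5]1[N:3](C)[O:8][C@@H:1](C)[CH2:7]1`: the substituted carbon ends up at oxygen. If O8 meets C7, then C5-C1 and O8-C7 form, as drawn in `CC(C)(C)/[CH:5]=[N+:3](/C)[O-:8].C[CH:1]=[CH2:7]>>CC(C)(C)[C@@H:5]1[N:3](C)[O:8][CH2:7][C@H:1]1C`: the substituted carbon ends up at carbon. In each case C5-N3 and C1-C7 drop to a single bond. Each connection comes in two shapes, endo and exo, and the reference group for those names is the methyl group. That makes four paths, with four products: `C[C@H]1C[C@H](C(C)(C)C)N(C)O1` for endo and `C[C@H]1C[C@@H](C(C)(C)C)N(C)O1` for exo with the substituted carbon at oxygen, `C[C@@H]1CON(C)[C@H]1C(C)(C)C` for endo and `C[C@H]1CON(C)[C@H]1C(C)(C)C` for exo with it at carbon.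

What would one guess from the structures alone? The forecaster reasoned that the tert-butyl group on C5 would be the decisive feature. It reasoned that joining C1 to C5 would bring two substituted carbons together. It expected that C7 should pair with C5 and that C1 should take the oxygen. The forecaster expected that both paths with the substituted carbon at oxygen would lie below both paths with it at carbon. The forecaster argued that exo would lie below endo in each pair, because the endo methyl group would lean into the dipole. It judged that the endo path with the substituted carbon at carbon would be the highest of all.

Unless the sentence names something else, read every energy as electronic energy at ωB97M-V/def2-TZVP on geometries from B3LYP-D3(BJ)/def2-SVP in the gas phase and every barrier as measured from the separated molecules. As for the four barriers, the blind forecast that the barriers would rise in the order the exo substituted carbon at oxygen path, the endo substituted carbon at oxygen path, the exo substituted carbon at carbon path and the endo substituted carbon at carbon path does not hold: in rising order of the barrier in electronic energy above the separated molecules at ωB97M-V/def2-TZVP//B3LYP-D3(BJ)/def2-SVP in the gas phase: the exo substituted carbon at oxygen path, 17.1 kcal/mol, and the endo substituted carbon at oxygen path, 17.3 kcal/mol, about the same; the endo substituted carbon at carbon path, 19.0 kcal/mol; the exo substituted carbon at carbon path, 24.3 kcal/mol.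

Can the two paths with the substituted carbon at oxygen be told apart? The barrier in electronic energy above the separated molecules at ωB97M-V/def2-TZVP//B3LYP-D3(BJ)/def2-SVP in the gas phase of the endo substituted carbon at oxygen path and that of the exo substituted carbon at oxygen path lie 0.2 kcal/mol apart, which counts as about the same, and the exo substituted carbon at oxygen path and the endo substituted carbon at oxygen path lie too close to name a winner. The two paths with the substituted carbon at carbon still need placing against the exo substituted carbon at oxygen path. The barrier in electronic energy above the separated molecules at ωB97M-V/def2-TZVP//B3LYP-D3(BJ)/def2-SVP in the gas phase of the endo substituted carbon at carbon path lies 1.9 kcal/mol above that of the exo substituted carbon at oxygen path. Next, the barrier in electronic energy above the separated molecules at ωB97M-V/def2-TZVP//B3LYP-D3(BJ)/def2-SVP in the gas phase of the exo substituted carbon at carbon path lies 7.2 kcal/mol above that of the exo substituted carbon at oxygen path.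

What do the saddle points themselves look like? Charges are IAO charges and bond orders are Wiberg bond orders in the IAO basis, at B3LYP-D3(BJ)/def2-SVP. How far has each path come by then? The transition state is early in all four paths.

The forming bonds can now be inspected path by path. The endo substituted carbon at oxygen path shows 2.20 Å for C5-C7 and 2.18 Å for O8-C1 at the transition state of the endo substituted carbon at oxygen path. The exo substituted carbon at oxygen path shows 2.22 Å for C5-C7 and 2.18 Å for O8-C1 at the transition state of the exo substituted carbon at oxygen path. The endo substituted carbon at carbon path has 2.17 Å for C5-C1 and 2.15 Å for O8-C7 at the transition state of the endo substituted carbon at carbon path. The exo substituted carbon at carbon path has 2.22 Å for C5-C1 and 2.12 Å for O8-C7 at the transition state of the exo substituted carbon at carbon path. Do unequal distances on that exo path mean unequal progress? At the transition state of the exo substituted carbon at carbon path, C5-C1 and O8-C7 are about equally far along.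

Where does the charge sit on the methylene end? The exo substituted carbon at oxygen path has C7 with a charge of -0.33 e at the transition state of the exo substituted carbon at oxygen path, and the exo substituted carbon at carbon path has C7 with a charge of -0.22 e at the transition state of the exo substituted carbon at carbon path. The oxygen of the dipole gets one check too: the exo substituted carbon at oxygen path has O8 with a charge of -0.46 e at the transition state of the exo substituted carbon at oxygen path, and the exo substituted carbon at carbon path has O8 with a charge of -0.43 e at the transition state of the exo substituted carbon at carbon path.

One quantity remains, the energy of the products. In rising order of the reaction energy in electronic energy between the separate, relaxed molecules of the two sides at ωB97M-V/def2-TZVP//B3LYP-D3(BJ)/def2-SVP in the gas phase: the exo substituted carbon at oxygen path, -35.1 kcal/mol, and the endo substituted carbon at oxygen path, -34.5 kcal/mol, about the same; the endo substituted carbon at carbon path, -32.2 kcal/mol; the exo substituted carbon at carbon path, -26.8 kcal/mol. Does the reaction energy go along with the barrier here?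

Among the four paths, in every pair that differs in both, the lower barrier in electronic energy above the separated molecules at ωB97M-V/def2-TZVP//B3LYP-D3(BJ)/def2-SVP in the gas phase goes with the lower reaction energy between the separate, relaxed molecules of the two sides.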